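Look at the two molecules before you think of any energy. The diene `[CH2:3]=[CH:8]/[CH:1]=[CH:9]\OC(C)=O` carries an acetoxy group on its terminal carbon C9, bound through the ester oxygen, while the other terminus, C3, is a plain methylene end. In the dienophile `N#C/[CH:5]=[CH:6]/Cl` the cyano group sits on C5 and the chlorine on C6. What has to happen? The bonds C3-C6 and C9-C5 form, and the product `CC(=O)O[C@H:9]1[CH:1]=[CH:8][CH2:3][C@@H:6](Cl)[C@@H:5]1C#N` contains a six-membered ring. The bond C8-C1 rises to a double bond, while C3-C8, C1-C9 and C6-C5 each drop to a single bond. The acetoxy-bearing carbon ends up next to the cyano-bearing carbon.

How high would you set the barrier from the drawings alone? The forecaster reasoned that the oxygen substituent pushes up the filled frontier orbital of the diene, and that the cyano group pulls down the empty orbital of the dienophile. It thought the chlorine would weaken this activation somewhat, so it expected a barrier a little below that of the unsubstituted parent cycloaddition. For the reaction energy the forecaster argued that two pi bonds become two sigma bonds, and that the loss of conjugation in both partners should take some of the release back.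

Now you need a convention: the level is ωB97M-V/def2-TZVP//B3LYP-D3(BJ)/def2-SVP in the gas phase and the energies are given in electronic energy, unless something else is named; a barrier is counted from the separated molecules. The saddle point, an endo ring of six reacting atoms, stands at a 21.2 kcal/mol barrier in electronic energy above the separated molecules at ωB97M-V/def2-TZVP//B3LYP-D3(BJ)/def2-SVP in the gas phase. On the height of this climb, the blind forecast of 18.0 kcal/mol for the barrier in electronic energy above the separated molecules at ωB97M-V/def2-TZVP//B3LYP-D3(BJ)/def2-SVP in the gas phase came out 3.2 kcal/mol too low. The blind forecast of -35.0 kcal/mol for the reaction energy in electronic energy between the separate, relaxed molecules of the two sides at ωB97M-V/def2-TZVP//B3LYP-D3(BJ)/def2-SVP in the gas phase came out 12.3 kcal/mol too high.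

Is that the only number you may call the barrier? Walk through the kinds of energy with me. With the vibrations' ground level included, going from electronic energy to electronic energy with zero-point energy at B3LYP-D3(BJ)/def2-SVP in the gas phase raises the barrier, counted from the separated molecules, by 1.8 kcal/mol. Next, going from electronic energy to enthalpy at B3LYP-D3(BJ)/def2-SVP in the gas phase moves the barrier, counted from the separated molecules, by 0.8 kcal/mol, which counts as about the same. Then comes the step you will feel: the same saddle point is quoted as a 37.5 kcal/mol barrier in free energy (harmonic, 1 atm) above the separated molecules at ωB97M-V/def2-TZVP//B3LYP-D3(BJ)/def2-SVP in the gas phase. What about the soft vibrations? In the treatment after Grimme each vibration's entropy lies between that of a harmonic oscillator and that of a free rotor, closer to the rotor the softer the vibration is, while zero-point energy and enthalpy stay harmonic. Treated this way, the calculation yields a 37.7 kcal/mol barrier in free energy (low modes after Grimme, 1 atm) above the separated molecules at ωB97M-V/def2-TZVP//B3LYP-D3(BJ)/def2-SVP in the gas phase. Change the standard state as well and you read a 35.8 kcal/mol barrier in free energy (low modes after Grimme, 1 M) above the separated molecules at ωB97M-V/def2-TZVP//B3LYP-D3(BJ)/def2-SVP in the gas phase.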